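`C[C:1]1=[C:8](OC(F)(F)F)[C@H:9]2CC[C@@H:6]1[C:7]2=[O:4]`

A methyl group sits on C1 and a trifluoromethoxy group on C8 in the cyclic ketone `C[C:1]1=[C:8](OC(F)(F)F)[C@H:9]2CC[C@@H:6]1[C:7]2=[O:4]`, and C1 and C8 are the two carbons of its ring double bond. C6, bonded to C1, stands next to the methyl-bearing carbon, and C9, bonded to C8, stands next to the carbon with the trifluoromethoxy group. Each of C6 and C9 carries one hydrogen and one methylene group, and the two methylene groups are bonded to each other. The carbonyl carbon C7, doubly bonded to O4, is joined to both C6 and C9. Two bonds break in the reaction, C9-C7 and C6-C7, and C7 departs with O4 as carbon monoxide, `[C-:7]#[O+:4]`, in which C7-O4 is drawn as a triple bond. The diene left behind, `C[C:1]1=[CH:6]CC[CH:9]=[C:8]1OC(F)(F)F`, has a six-membered carbon ring. In it, C9-C8 rises to a double bond, C1-C6 rises to a double bond, and C8-C1 drops to a single bond, which leaves C6 and C9 each as a double-bond carbon bearing one hydrogen. 53 reactions that we have computed ourselves make up a card (a summary in numbers, counted over reactions of one class) of this reaction's class: each is, as drawn, a cheletropic loss of carbon monoxide from a cyclic ketone to a diene; without exception they start from a norborn-2-en-7-one with hydrogen or a methoxy, methoxycarbonyl, methyl, phenyl or trifluoromethyl group on a double-bond carbon of the ring; they have 14 to 20 non-hydrogen atoms in all. Among the card's reactions the group on the other double-bond carbon changes. At ωB97M-V/def2-TZVP//B3LYP-D3(BJ)/def2-SVP in the gas phase, all energies are electronic; a barrier counts from the minimum at the reactant end of the path. 37.9 kcal/mol is the card's median barrier, and 36.0 kcal/mol to 39.9 kcal/mol holds eight of ten of its barriers. On its own members, one left out at a time, the card's estimate errs by 1.2 kcal/mol on the mean and stays within two kcal/mol for 81% of them. Without this reaction in the count the card's median, its estimate, is 37.9 kcal/mol. The barrier that the calculation finds for this reaction is 37.4 kcal/mol. That lies inside the span of the card's middle eight tenths. The estimate came out 0.5 kcal/mol too high, a miss smaller than the card's mean error of 1.2 kcal/mol. For the two breaking bonds the card keeps two counts: one of the shorter and one of the longer in each reaction; at the saddle point, the shorter breaking bond (C6-C7 here) spans 2.03 Å to 2.10 Å over the card's middle eight tenths, is estimated at 2.07 Å and calculated at 2.07 Å; the longer breaking bond (C9-C7 here) spans 2.11 Å to 2.23 Å over the card's middle eight tenths, is estimated at 2.14 Å and calculated at 2.11 Å.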